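The drawing shows the groups on the reacting atoms directly: `C[C:2]1=[C:5](c2ccc(Br)cc2)[O:6][C:9](=[O:10])[C:1]1=[O:3]>>C[C:2]([C:5](c1ccc(Br)cc1)=[O:6])=[C:1]=[O:3].[C-:9]#[O+:10]`. The reactant is a five-membered ring with two carbonyl groups side by side. C9 carries O10 as one carbonyl and is bonded to O6 and to C1, and C1 carries O3 as the other. C2, next to C1, bears a methyl group, C5 bears a bromophenyl group, and C2 and C5 share the ring's carbon-carbon double bond. O6 joins C5 to C9, so the ring oxygen stands between the aryl-bearing carbon and the carbonyl carbon C9. Two bonds break, O6-C9 and C9-C1, so C9 and O10 leave the ring as carbon monoxide. The step drawn here, read from left to right, is a loss of carbon monoxide from a furan-2,3-dione to an alpha-oxoketene. In the drawn products O6-C5 rises to a double bond, C1-C2 rises to a double bond, C9-O10 rises to a triple bond and C2-C5 drops to a single bond.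

From these structures one would expect O6-C9 to stretch first, because O6 should keep its electrons spread over C5, C2 and C1. The forecaster reasoned that C9-C1 would have little to gain until that oxygen had let go. The forecaster expected a path with two stages, with C9-C1 going in a second phase. The transition state should sit around the middle of the path. The forecaster argued that a strong carbon-oxygen bond in the ring would have to break with little compensating conjugation, and that this would set the barrier.

The calculation can now speak. Unless something else is named, an energy here is an electronic energy at B3LYP-D3(BJ)/def2-SVP in the gas phase, and a barrier is counted from the minimum at the reactant end of the path. Throughout, by bond order is meant the Wiberg bond order in the IAO basis, by charge the IAO charge. The two bonds to follow are O6-C9 and C9-C1. 1% into the stretch of the path in which the bonds change, the electronic energy at B3LYP-D3(BJ)/def2-SVP in the gas phase stands at 7.5 kcal/mol above the minimum at the reactant end of the path; O6-C9 is 1.46 Å long (bond order 0.90), C9-C1 is 1.62 Å long (0.84).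

Do the two ring bonds change together or one after the other? The blind forecast that O6-C9 would change before C9-C1 along the path holds: along the path O6-C9 changes before C9-C1. O6-C9 reaches half of its change at 26% of the stretch of the path in which the bonds change, and C9-C1 reaches half of its change at 43% of that stretch. On the shape of the path, the blind forecast that the path would run in two stages does not hold: along the path the bonds change in one stage.

Where does the transition state lie? The transition state comes at 54% of the stretch of the path in which the bonds change. The blind forecast that the transition state would be central does not hold: judged by how far the bond changes have come at the transition state, 73% on average (under 40% early, over 60% late), the transition state is late; the per cent of the stretch says where it lies on the way, which is another measure.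

How high is the climb? With the energies taken again on the same geometries, it comes out as a barrier of 33.0 kcal/mol in electronic energy above the minimum at the reactant end of the path at ωB97M-V/def2-TZVP//B3LYP-D3(BJ)/def2-SVP in the gas phase. Beside it stands a barrier of 35.6 kcal/mol in electronic energy above the minimum at the reactant end of the path at B3LYP-D3(BJ)/def2-SVP in the gas phase. The blind forecast of 33.0 kcal/mol for the barrier in electronic energy above the minimum at the reactant end of the path at B3LYP-D3(BJ)/def2-SVP in the gas phase was 2.6 kcal/mol too low.

The same two bonds, O6-C9 and C9-C1, can then be read again. 74% into the stretch of the path in which the bonds change, the electronic energy at B3LYP-D3(BJ)/def2-SVP in the gas phase stands at 34.3 kcal/mol above the minimum at the reactant end of the path; O6-C9 is 2.30 Å long (bond order 0.12), C9-C1 is 2.41 Å long (0.14). The point at 74% of that stretch is not the path's end: its energy stands 8.9 kcal/mol above the minimum at the product end of the path. Overall the step has a reaction energy in electronic energy between the minima at the two ends of the path at B3LYP-D3(BJ)/def2-SVP in the gas phase that comes to 25.4 kcal/mol. On the same geometries the more reliable ωB97M-V/def2-TZVP gives this step a reaction energy of +17.1 kcal/mol.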